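I start with the ring in which the bonds change, and I write the step out: `CC[N+:8](=[CH2:6])[O-:3].CCN(C)[C:9]#[N:7]>>CCN(C)[C:9]1=[N:7][CH2:6][N:8](CC)[O:3]1`. At the transition state, five reacting atoms form that ring: O3, N8, C6, N7 and C9. The step drawn here, read from left to right, is a 1,3-dipolar cycloaddition of a nitrone to a nitrile.

I read the left side. C6 is the methylene end, joined to N8. N8 carries O3 and an ethyl group. N8 bears the formal positive charge, and O3 bears the formal negative charge. On the other partner, C9 carries a nitrogen with a methyl and an ethyl group, and N7 is the terminal nitrogen.

Two bonds form: C6-N7 and O3-C9. C6-N8 drops to a single bond. N7-C9 is drawn triple on the left and double on the right.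

What is open? How high is the barrier of this step? Is it one number, or does it move with the kind of energy, the standard state and the method?

I fix my convention here: unless something else is named, an energy here is an electronic energy at ωB97M-V/def2-TZVP on geometries from B3LYP-D3(BJ)/def2-SVP in the gas phase, and a barrier is counted from the separated molecules. The calculation finds a barrier of 10.0 kcal/mol in electronic energy above the separated molecules at ωB97M-V/def2-TZVP//B3LYP-D3(BJ)/def2-SVP in the gas phase.

Now I walk through the kinds of energy. With zero-point energy included, I have a barrier of 11.9 kcal/mol in electronic energy with zero-point energy above the separated molecules at ωB97M-V/def2-TZVP//B3LYP-D3(BJ)/def2-SVP in the gas phase. Enthalpy comes next, and this saddle point stands at a barrier of 11.1 kcal/mol in enthalpy above the separated molecules at ωB97M-V/def2-TZVP//B3LYP-D3(BJ)/def2-SVP in the gas phase.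

Free energy is the next kind. The free energy of activation is the difference in Gibbs free energy between the transition state and the reactants in their standard state. The harmonic treatment gives a barrier of 25.0 kcal/mol in free energy (harmonic, 1 atm) above the separated molecules at ωB97M-V/def2-TZVP//B3LYP-D3(BJ)/def2-SVP in the gas phase. Treating the low modes after Grimme, I get a barrier of 25.5 kcal/mol in free energy (low modes after Grimme, 1 atm) above the separated molecules at ωB97M-V/def2-TZVP//B3LYP-D3(BJ)/def2-SVP in the gas phase.

Then I change the standard state. The harmonic treatment now gives a barrier of 23.1 kcal/mol in free energy (harmonic, 1 M) above the separated molecules at ωB97M-V/def2-TZVP//B3LYP-D3(BJ)/def2-SVP in the gas phase. The Grimme treatment comes to a barrier of 23.6 kcal/mol in free energy (low modes after Grimme, 1 M) above the separated molecules at ωB97M-V/def2-TZVP//B3LYP-D3(BJ)/def2-SVP in the gas phase.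

How far does the number move with the method? Keeping the structures of the saddle point and of the minima on both sides as B3LYP-D3(BJ)/def2-SVP gave them, the barrier in electronic energy above the separated molecules in the gas phase is 5.8 kcal/mol at B3LYP-D3(BJ)/def2-SVP, 5.7 kcal/mol at B3LYP-D3(BJ)/6-31G(d), 6.7 kcal/mol at M06-2X/6-31G(d), 11.8 kcal/mol at ωB97X-D/6-311+G(d,p) and 10.0 kcal/mol at ωB97M-V/def2-TZVP.

I take the comparisons one at a time. I begin with another basis set on the same functional. Set against B3LYP-D3(BJ)/def2-SVP, B3LYP-D3(BJ)/6-31G(d)//B3LYP-D3(BJ)/def2-SVP moves the barrier, counted from the separated molecules, by 0.1 kcal/mol, which counts as about the same, both in electronic energy in the gas phase. Now I change the functional and keep that basis set. Set against B3LYP-D3(BJ)/def2-SVP, M06-2X/6-31G(d)//B3LYP-D3(BJ)/def2-SVP moves the barrier, counted from the separated molecules, by 0.9 kcal/mol, which counts as about the same, both in electronic energy in the gas phase. Then I go to a third functional and a third basis set. Set against B3LYP-D3(BJ)/def2-SVP, ωB97X-D/6-311+G(d,p)//B3LYP-D3(BJ)/def2-SVP raises the barrier, counted from the separated molecules, by 6.0 kcal/mol, both in electronic energy in the gas phase.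

Where does the step lead? The product ring has five members.

The step has a reaction energy of -29.2 kcal/mol in electronic energy between the minima at the two ends of the path at ωB97M-V/def2-TZVP//B3LYP-D3(BJ)/def2-SVP in the gas phase. The path shows a reaction energy of -25.2 kcal/mol in electronic energy between the minima at the two ends of the path at B3LYP-D3(BJ)/def2-SVP in the gas phase.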